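Start with the groups on the reacting atoms in this drawing: `[CH:9]#[N+:6][NH-:3].c1ccc([C:4]#[CH:1])nc1>>c1ccc(-[c:4]2[nH:3][n:6][cH:9][cH:1]2)nc1`. A pyridine ring sits on C4, joined through the ring carbon next to its nitrogen, and C1, C9 and N3 each carry one hydrogen. The step drawn here, read from left to right, is a 1,3-dipolar cycloaddition of a nitrile imine to an alkyne. What stands on the left? The nitrile imine `[CH:9]#[N+:6][NH-:3]` is an open chain of three heavy atoms: C9 is triple-bonded to N6, and N6 is singly bonded to N3, with a formal positive charge on N6 and a formal negative charge on N3. The alkyne `[CH:1]#[C:4]c1ccccn1` has its triple bond between C1 and C4. And what stands on the right? The product `c1ccc(-[c:4]2[cH:1][cH:9][n:6][nH:3]2)nc1` is a neutral pyrazole, a ring of five atoms. Which bonds are new, do you think? Two bonds form, C9-C1 and N3-C4, and they close that ring. Which are gone? No link between two atoms breaks as drawn. What you do lose from the drawing are the two triple bonds: C9-N6 and C1-C4 are ring bonds on the product side. The two formal charges are gone as well. Both levels are run on one set of geometries, from B3LYP-D3(BJ)/def2-SVP; each reaction energy is taken between the separate, relaxed molecules of the two sides; all energies are electronic energies in the gas phase. The reaction energy of this step is -111.9 kcal/mol at B3LYP/def2-SVP, -117.0 kcal/mol at B3LYP-D3(BJ)/def2-SVP; the shift is -5.1 kcal/mol. In this class, with 384 steps counted, the shift has a median of -7.7 kcal/mol, eight of ten from -9.7 kcal/mol to -5.3 kcal/mol; among those counted, this step lies over that span. For a further step in this class, take 7.7 kcal/mol off the value at B3LYP/def2-SVP, and the result estimates its reaction energy at B3LYP-D3(BJ)/def2-SVP, allowing 2.4 kcal/mol, as far as that span reaches from the median; it is the shift's spread that the margin measures: how near either level comes to the true value is another matter. For this step the rule yields -111.9 kcal/mol less 7.7 kcal/mol, that is -119.6 kcal/mol, against -117.0 kcal/mol at B3LYP-D3(BJ)/def2-SVP, a gap of 2.6 kcal/mol, outside the margin.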